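`c1ccc([C:2]2=[N:9][C@@H:6](c3cccnc3)[CH2:8]2)cc1`

Phenyl on C2, a pyridine ring and one hydrogen on C6, two hydrogens on C8, nothing but ring bonds on N9: that's what stands at the reacting atoms in `c1ccc([C:2]2=[N:9][C@@H:6](c3cccnc3)[CH2:8]2)cc1>>c1ccc([C:2](/[N:9]=[CH:6]/c2cccnc2)=[CH2:8])cc1`. The pyridine ring is attached through a carbon with one ring carbon between it and the ring nitrogen. The reactant is a ring of four atoms, three carbons and one nitrogen. Going round it: C2 is double-bonded to N9, N9 is single-bonded to C6, C6 to C8, and C8 closes back to C2. C6 is the stereocentre of this molecule, and C8 is a ring methylene. Now the step itself. The ring opens at the bond between the two saturated carbons: C8-C6 breaks, and those two atoms become the ends of an open chain. C8-C2 rises to a double bond. N9-C6 rises to a double bond. C2-N9 drops to a single bond. What's new in the product: a chain with two double bonds, one on either side of the single bond between C2 and N9, with C8 now a terminal methylene and C6 a doubly bonded carbon that carries one hydrogen and the pyridine ring and is no longer a stereocentre.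

A card (a summary in numbers, counted over reactions of one class) of this reaction's class rests on 32 reactions that we have computed ourselves; each is, as drawn, a four-electron ring opening of a 1-azetine; these reactions all start from a 1-azetine with a methoxy, phenyl or trifluoromethyl group at position 2 and an aryl or hetaryl group at position 4; for each the path counted is the one that forms the new carbon-nitrogen double bond in the (E) form. Measured from the minimum at the reactant end of the path, every barrier here is an electronic energy at ωB97M-V/def2-TZVP//B3LYP-D3(BJ)/def2-SVP in the gas phase. Half of the card's barriers lie under 31.5 kcal/mol, half over it; the middle eight tenths reach from 30.4 kcal/mol to 34.4 kcal/mol. Estimating each member by the median of all the others gives a mean absolute error of 1.6 kcal/mol, and 69% of the members come out within two kcal/mol. The estimate for this reaction is 31.7 kcal/mol: the median of the members beside it. This reaction's calculated barrier is 31.3 kcal/mol. Against the card's middle eight tenths this barrier lies inside the span. The estimate came out 0.4 kcal/mol too high, a miss smaller than the card's mean error of 1.6 kcal/mol. At the saddle point, in eight of ten of the card's reactions C8-C6 measures between 2.09 Å and 2.16 Å; the card's estimate is 2.10 Å, the calculated length 2.11 Å.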